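I start with the ring in `CC(C)(C)OC(=O)[C@@:3]1(C)[CH2:6][C:4](=O)[O:1]1`. It has four members: O1, C3, C6 and C4. C3 carries a methyl group and the tert-butyl ester group. C6 is a methylene. C4 carries the ring carbonyl oxygen and is joined to O1.

Now the change. C6-C3 breaks. O1-C4 breaks. C3-O1 rises to a double bond, and that gives the keto ester `CC(=O)C(=O)OC(C)(C)C`. C6-C4 rises to a double bond, and that gives `C=C=O`. One molecule goes in, two come out.

What would I expect with structures alone? The forecaster reasoned that the step is the reverse of adding a ketene to a carbonyl group. It reasoned that a ketene lies high in energy, and that the two new pi bonds are worth less than the two sigma bonds given up. The opening of the small ring should pay back part of that cost. The two neighbouring carbonyl groups of the keto ester were thought to matter hardly at all. The reaction energy was therefore expected to be positive. For the barrier, the forecaster argued that thermal ring cleavages of this kind are slow. The substituents on C3 would ease it only slightly.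

Now I need numbers, and I fix the convention before any of them: energies are given in electronic energy at ωB97M-V/def2-TZVP//B3LYP-D3(BJ)/def2-SVP in the gas phase, unless something else is named, and a barrier is counted from the reactant at its lowest located minimum.

For the saddle point, with the carbonyl group of the tert-butyl ester s-trans to the forming C3-O1 double bond, the calculation gives a 58.2 kcal/mol barrier in electronic energy above the reactant at its lowest located minimum at ωB97M-V/def2-TZVP//B3LYP-D3(BJ)/def2-SVP in the gas phase. The blind forecast of 44.0 kcal/mol for the barrier in electronic energy above the reactant at its lowest located minimum at ωB97M-V/def2-TZVP//B3LYP-D3(BJ)/def2-SVP in the gas phase was 14.2 kcal/mol too low. Across the whole step I find a reaction energy of 32.2 kcal/mol in electronic energy between the separate, relaxed molecules of the two sides at ωB97M-V/def2-TZVP//B3LYP-D3(BJ)/def2-SVP in the gas phase. On the energy balance of the two sides: the blind forecast of 20.0 kcal/mol for the reaction energy in electronic energy between the separate, relaxed molecules of the two sides at ωB97M-V/def2-TZVP//B3LYP-D3(BJ)/def2-SVP in the gas phase was 12.2 kcal/mol too low.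

From where do I count? The path's own end is a second starting point, and from it I get a 58.1 kcal/mol barrier in electronic energy above the minimum at the reactant end of the path at ωB97M-V/def2-TZVP//B3LYP-D3(BJ)/def2-SVP in the gas phase.

Next I keep the geometries and change the level: the barrier in electronic energy above the reactant at its lowest located minimum in the gas phase, always with the saddle point and the minima on both sides as optimised at B3LYP-D3(BJ)/def2-SVP, comes to 53.1 kcal/mol at B3LYP-D3(BJ)/def2-SVP, 52.7 kcal/mol at B3LYP-D3(BJ)/6-31G(d), 60.2 kcal/mol at M06-2X/6-31G(d), 57.4 kcal/mol at M06-2X/def2-TZVP and 58.2 kcal/mol at ωB97M-V/def2-TZVP. Against the geometry's own level, going from B3LYP-D3(BJ)/def2-SVP to M06-2X/def2-TZVP//B3LYP-D3(BJ)/def2-SVP, in electronic energy in the gas phase, raises the barrier, counted from the reactant at its lowest located minimum, by 4.3 kcal/mol. With the other basis set of that functional, going from B3LYP-D3(BJ)/def2-SVP to M06-2X/6-31G(d)//B3LYP-D3(BJ)/def2-SVP, in electronic energy in the gas phase, raises the barrier, counted from the reactant at its lowest located minimum, by 7.1 kcal/mol.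

The medium comes at the end. For acetonitrile, going from the gas phase to the SMD (solvation model based on density) continuum model of acetonitrile at B3LYP-D3(BJ)/def2-SVP, in electronic energy, raises the barrier, counted from the reactant at its lowest located minimum, by 2.1 kcal/mol. For toluene, going from the gas phase to the SMD (solvation model based on density) continuum model of toluene at B3LYP-D3(BJ)/def2-SVP, in electronic energy, raises the barrier, counted from the reactant at its lowest located minimum, by 1.3 kcal/mol.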